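Two bonds have to be made in this step, `C1C[N+:4]([O-:7])=[CH:6]C1.CC[C:3](C(F)F)=[O:5]>>CC[C@@:3]1(C(F)F)[O:7][N:4]2CCC[C@@H:6]2[O:5]1`: C6-O5 and O7-C3. On the other side of the ledger, C6-N4 drops to a single bond, and O5-C3 drops to a single bond. As drawn, from left to right, this step is a 1,3-dipolar cycloaddition of a nitrone to a carbonyl group.

Now read the left-hand side with me, pencil in hand. One molecule, `[O-:7][N+:4]1=[CH:6]CCC1`, is a ring of five atoms. Its nitrogen is N4, which bears a formal positive charge, and O7 on N4 bears a formal negative charge. Across the double bond from N4 you find C6, which carries one hydrogen. The other three ring atoms are methylene carbons, and they carry no label. The second molecule, `CC[C:3](=[O:5])C(F)F`, has its carbonyl group at C3, with O5 as the oxygen. C3 also carries an ethyl group and a difluoromethyl group.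

Now pair the atoms: O7 goes to C3, and O5 goes to C6. Draw that and you have `CC[C@:3]1(C(F)F)[O:5][C@H:6]2CCC[N:4]2[O:7]1`. Its new ring runs through C3, O7, N4, C6 and O5, and it shares N4 and C6 with the old ring. Check C3 for yourself: it has four single bonds, to O7, O5, the ethyl group and the difluoromethyl group. N4 and O7 carry no formal charge in that drawing. The path in this calculation is the exo one.

You have the structures, and you can turn to the path. Two conventions apply to everything from here on. Unless something else is named, an energy here is an electronic energy at B3LYP-D3(BJ)/def2-SVP in the gas phase, and a barrier is counted from the complex of the two partners. The bond orders are of Wiberg's kind, in the IAO basis and the charges are IAO charges.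

Keep your eye on the two bonds being made. Where do C6-O5 and O7-C3 stand on the climb? At 52% of the stretch of the path in which the bonds change the electronic energy at B3LYP-D3(BJ)/def2-SVP in the gas phase is 11.4 kcal/mol above the complex of the two partners, with C6-O5 at 2.07 Å (bond order 0.26), O7-C3 at 1.84 Å (0.45).

Next, the saddle point itself. Where does the transition state lie? The transition state comes at 61% of the stretch of the path in which the bonds change. Judged by how far the bond changes have come at the transition state, 49% on average (under 40% early, over 60% late), the transition state is central; the per cent of the stretch says where it lies on the way, which is another measure. And how high is it? The calculation gives a barrier in electronic energy above the complex of the two partners at B3LYP-D3(BJ)/def2-SVP in the gas phase that comes to 12.4 kcal/mol. Beside it stands a barrier in electronic energy above the complex of the two partners at ωB97M-V/def2-TZVP//B3LYP-D3(BJ)/def2-SVP in the gas phase that comes to 10.4 kcal/mol. The path runs in one stage.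

Now cross the saddle point and look again at C6-O5 and O7-C3: at 97% of the stretch of the path in which the bonds change the electronic energy at B3LYP-D3(BJ)/def2-SVP in the gas phase is 0.3 kcal/mol below the complex of the two partners, with C6-O5 at 1.52 Å (bond order 0.84), O7-C3 at 1.48 Å (0.87). At 97% of that stretch the path is not yet at its end: the energy there lies 4.6 kcal/mol above the minimum at the product end of the path. The step as a whole has a reaction energy of -4.9 kcal/mol in electronic energy between the minima at the two ends of the path at B3LYP-D3(BJ)/def2-SVP in the gas phase.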